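`[N-:2]=[N+:9]=[O:8].COc1ccc([C:5]#[CH:4])cc1>>COc1ccc(-[c:5]2[o:8][n:9][n:2][cH:4]2)cc1`

`[N-:2]=[N+:9]=[O:8].c1ccc([C:5]#[CH:4])nc1>>c1ccc(-[c:5]2[o:8][n:9][n:2][cH:4]2)nc1`

The pair shown is made of two reactions of a single class: each time, from left to right as drawn, a 1,3-dipolar cycloaddition of nitrous oxide to an alkyne.

The one change between the two structures is the group on C5: a 4-methoxyphenyl group in the 4-methoxyphenyl member, a 2-pyridyl group in the 2-pyridyl member. In both members the left-hand side holds two molecules: nitrous oxide, the chain N2-N9-O8 with a formal positive charge on N9 and a formal negative charge on N2, and a terminal alkyne whose triple bond joins C5 to C4, with a hydrogen on C4. The right-hand side holds one molecule, built on a five-membered ring that runs C5, O8, N9, N2, C4 and back to C5. Two bonds stand there that the left-hand side lacks: O8-C5 and N2-C4. Gone are the C5-C4 triple bond, now a ring bond, and the two formal charges, and O8-N9 drops to a single bond. On the left-hand side the changed group is bonded directly to C5, an atom whose bonds change; on the right-hand side it is bonded to C5 as a ring atom, next to O8 and C4. What tells the two groups apart lies further off: the methoxy group stands on the ring position opposite the carbon bonded to C5, and the ring nitrogen of the 2-pyridyl group stands next to that carbon.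

For both members the reaction energy is taken between the separate, relaxed molecules of the two sides, right-hand side less left-hand side; reactants and products keep the structures optimised at B3LYP-D3(BJ)/def2-SVP, at whichever level their energy is computed; lower means more negative or less positive, and a lower member is named only where the two differ by more than 1.0 kcal/mol; the reaction energies compared are electronic ones, for the gas phase.

The reaction energies at B3LYP/def2-SVP are -42.8 kcal/mol (the 4-methoxyphenyl member) and -45.1 kcal/mol (the 2-pyridyl member), so that the 2-pyridyl member lies 2.3 kcal/mol lower.

Taken at B3LYP-D3(BJ)/def2-SVP, the reaction energy is -46.8 kcal/mol in the 4-methoxyphenyl member's case and -48.9 kcal/mol in the 2-pyridyl member's: the 2-pyridyl member is lower in reaction energy by 2.1 kcal/mol.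

The difference, the 2-pyridyl member's reaction energy less the 4-methoxyphenyl member's, is what a formal exchange would cost or give: the 2-pyridyl member's reaction forwards together with the 4-methoxyphenyl member's backwards.

Between B3LYP/def2-SVP and B3LYP-D3(BJ)/def2-SVP the shifts in reaction energy are -4.0 kcal/mol for the 4-methoxyphenyl member, -3.8 kcal/mol for the 2-pyridyl member; the difference between the two changes by 0.2 kcal/mol, from -2.3 kcal/mol to -2.1 kcal/mol.

From 31 reactions of this class 30 pairs were formed and counted: this change of level shifts a reaction energy by 4.2 kcal/mol and the difference within a pair by 0.5 kcal/mol, median sizes; in eight pairs out of ten the difference changes by at most 0.9 kcal/mol; a lower member can be named at B3LYP/def2-SVP in 14 pairs: at B3LYP-D3(BJ)/def2-SVP the same member is lower in 9, the other in none, and the call is too close in 5; the pairs counted for the class include this pair.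

Looking ahead to the next pair of this class, the difference at B3LYP-D3(BJ)/def2-SVP can be put equal to the one at B3LYP/def2-SVP, a rule that is off by 0.9 kcal/mol or less eight times out of ten; in 9 of the 14 ranked pairs the lower member stays the same; a difference changes by 0.5 kcal/mol in the median, a reaction energy on its own shifts by 4.2 kcal/mol: at least twice as much; what is measured is the change of level, not the error of either level.

The rule, applied to this pair, misses by 0.2 kcal/mol, within the 0.9 kcal/mol allowed; the 2-pyridyl member stays the lower member, at B3LYP/def2-SVP and at B3LYP-D3(BJ)/def2-SVP.

How often such an estimate holds was counted on some computed cases of the class; for further cases it may hold less often.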